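`C[C:2](C)=[CH:1][CH2:6][S@:5](C)=[O:3]`

Two bonds carry this rearrangement: C2-O3 forms and C6-S5 breaks. The starting sulfoxide is `C[C:2](C)=[CH:1][CH2:6][S@:5](C)=[O:3]`. In it the sulfur S5 holds a methyl group, the oxygen O3 and the methylene carbon C6. C6 is attached to C1, and C1 is doubly bonded to C2, the carbon that bears the two methyl groups. The product is `C[C:2](C)([CH:1]=[CH2:6])[O:3][S:5]C`. There O3 sits on C2, S5 hangs on O3 alone apart from its methyl group, and C6 is a terminal methylene carbon.

The alkene has to move as well. C2-C1 drops to a single bond, and C1-C6 rises to a double bond, while the sulfoxide's S5-O3 drops to a single bond. Going round the reacting atoms, C2, C1, C6, S5 and O3, gives a ring of five atoms at the transition state. Oxygen reaches across to one end of the three-carbon unit while sulfur departs from the other end.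

As somebody who plans routes with such shifts, I want a few plain things from the calculation. How far apart do C2 and O3 stand at the start of the bond changes? What does the molecule look like once the changes are over? Where on the way does the transition state lie? Do the making and the breaking go hand in hand, or one after the other? How high is the climb?

Two conventions are needed for what comes next. On the bonding side, by bond order is meant the Wiberg bond order in the IAO basis, by charge the IAO charge. On the energy side, what follows is electronic energy at B3LYP-D3(BJ)/def2-SVP in the gas phase wherever nothing else is named, with each barrier counted from the minimum at the reactant end of the path.

Start at the reactant end and look at the gap between oxygen and the dimethyl-bearing carbon, and at the sulfur-carbon link that is to go. The calculation gives a clear view there: at 1% of the stretch of the path in which the bonds change the electronic energy at B3LYP-D3(BJ)/def2-SVP in the gas phase is 3.3 kcal/mol above the minimum at the reactant end of the path, with C2-O3 at 2.71 Å (bond order 0.04), C6-S5 at 1.96 Å (0.74).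

Next, look for the top of the path. According to the calculation, the transition state lies at 55% of the stretch of the path in which the bonds change.

Now go to the other end and look at the same two atom pairs again, this time with oxygen on carbon and sulfur released from the methylene carbon. The calculation finds that at 99% of the stretch of the path in which the bonds change the electronic energy at B3LYP-D3(BJ)/def2-SVP in the gas phase is -1.1 kcal/mol above the minimum at the reactant end of the path, with C2-O3 at 1.50 Å (bond order 0.84), C6-S5 at 2.91 Å (0.04).

That leaves the height of the climb. For the path itself the calculation gives an 11.6 kcal/mol barrier in electronic energy above the minimum at the reactant end of the path at B3LYP-D3(BJ)/def2-SVP in the gas phase. On the same geometries, the second treatment gives a 24.3 kcal/mol barrier in electronic energy above the minimum at the reactant end of the path at ωB97M-V/def2-TZVP//B3LYP-D3(BJ)/def2-SVP in the gas phase.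

The remaining question is the timing of the two main events. Each bond has its own midpoint: C6-S5 reaches half of its change at 49% of the stretch of the path in which the bonds change, and C2-O3 reaches half of its change at 68% of that stretch. As for the sequence, the calculation finds that along the path C2-O3 lags behind C6-S5.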